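What sits at the reacting atoms? The reaction as drawn is `C[C:2](C(F)(F)F)=[CH2:9].Fc1cc(F)cc([C:4](=[O:1])[O:10][OH:7])c1>>C[C@:2]1(C(F)(F)F)[CH2:9][O:7]1.Fc1cc(F)cc([C:4]([OH:1])=[O:10])c1`. C2 of the alkene bears a methyl group and a trifluoromethyl group, while C9 is a bare methylene end. In the other molecule O7 carries H7 and is bonded to O10. O10 is bonded to C4, and C4 also holds O1 and an aryl ring with two fluorines.

What has to change? C9-O7, C2-O7 and H7-O1 form, while O7-H7 and O7-O10 break. C9-C2 drops to a single bond, O10-C4 rises to a double bond and C4-O1 drops to a single bond.

As drawn, from left to right, this step is an epoxidation of an alkene by a peracid (the Prilezhaev reaction).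

What could be guessed before any calculation? The forecaster reasoned that the oxygen delivered to the alkene would be electrophilic. It reasoned that the trifluoromethyl group would outweigh the methyl group and leave an electron-poor alkene. The forecaster judged that the two ring fluorines would offset this deactivation only in part. From the structures one would then expect a barrier somewhat above that of a plain unactivated alkene. The forecaster reasoned that the weak oxygen-oxygen bond and the alkene pi bond would give way to two strong carbon-oxygen bonds. It expected a strongly downhill step even with a three-membered ether as product.

How high is the barrier, then, and counted how? Unless something else is named, barriers are counted from the separated molecules and given in electronic energy, in the gas phase, at ωB97M-V/def2-TZVP//B3LYP-D3(BJ)/def2-SVP. The calculation gives a barrier that comes to 24.8 kcal/mol above the separated molecules, in electronic energy at ωB97M-V/def2-TZVP//B3LYP-D3(BJ)/def2-SVP in the gas phase. The blind forecast of 21.0 kcal/mol for the barrier in electronic energy above the separated molecules at ωB97M-V/def2-TZVP//B3LYP-D3(BJ)/def2-SVP in the gas phase proved 3.8 kcal/mol too low.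

Is that the figure to trust once the nuclei vibrate? Zero-point energy brings a barrier that comes to 24.3 kcal/mol above the separated molecules, in electronic energy with zero-point energy at ωB97M-V/def2-TZVP//B3LYP-D3(BJ)/def2-SVP in the gas phase. Enthalpy comes next, with a barrier that comes to 24.4 kcal/mol above the separated molecules, in enthalpy at ωB97M-V/def2-TZVP//B3LYP-D3(BJ)/def2-SVP in the gas phase. Free energy then has a barrier that comes to 36.0 kcal/mol above the separated molecules, in free energy (harmonic, 1 atm) at ωB97M-V/def2-TZVP//B3LYP-D3(BJ)/def2-SVP in the gas phase. Going from electronic energy to free energy (harmonic, 1 atm) at B3LYP-D3(BJ)/def2-SVP in the gas phase raises the barrier, counted from the separated molecules, by 11.2 kcal/mol.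

What about the softest vibrations? The treatment of low modes after Grimme gives each vibration an entropy between that of a harmonic oscillator and that of a free rotor, closer to the rotor the softer the vibration, while zero-point energy and enthalpy stay harmonic. That treatment yields a barrier that comes to 37.8 kcal/mol above the separated molecules, in free energy (low modes after Grimme, 1 atm) at ωB97M-V/def2-TZVP//B3LYP-D3(BJ)/def2-SVP in the gas phase.

One choice remains, the standard state. The switch gives a barrier that comes to 34.1 kcal/mol above the separated molecules, in free energy (harmonic, 1 M) at ωB97M-V/def2-TZVP//B3LYP-D3(BJ)/def2-SVP in the gas phase. With the low-mode treatment the same switch gives a barrier that comes to 35.9 kcal/mol above the separated molecules, in free energy (low modes after Grimme, 1 M) at ωB97M-V/def2-TZVP//B3LYP-D3(BJ)/def2-SVP in the gas phase.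

Where does the step lead? The path shows a reaction energy that comes to -52.8 kcal/mol between the minima at the two ends of the path, in electronic energy at ωB97M-V/def2-TZVP//B3LYP-D3(BJ)/def2-SVP in the gas phase. The path also shows a reaction energy that comes to -52.4 kcal/mol between the minima at the two ends of the path, in electronic energy at B3LYP-D3(BJ)/def2-SVP in the gas phase. The calculation has a reaction energy that comes to -51.0 kcal/mol between the separate, relaxed molecules of the two sides, in electronic energy at ωB97M-V/def2-TZVP//B3LYP-D3(BJ)/def2-SVP in the gas phase. The blind forecast of -55.0 kcal/mol for the reaction energy in electronic energy between the separate, relaxed molecules of the two sides at ωB97M-V/def2-TZVP//B3LYP-D3(BJ)/def2-SVP in the gas phase proved 4.0 kcal/mol too low.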